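Start with the ring of `CC[c:9]1nc[cH:7][n:3][n:8]1`: it has six atoms, and three of them are nitrogen. C9 carries the ethyl group and stands between N8 and the third ring nitrogen. C7 carries a hydrogen and stands between N3 and an unlabelled ring carbon. N3 and N8 are bonded to each other, so C9 and C7 face each other across the ring. Now the partner, `[CH:6]#[C:5]c1cccc(Cl)c1`: a triple bond joins C5 and C6, C5 carries a phenyl ring with a chlorine on it, and C6 carries a hydrogen. Here is the whole step with its labels: `CC[c:9]1nc[cH:7][n:3][n:8]1.Clc1cccc([C:5]#[CH:6])c1>>CC[c:9]1nc[cH:7][c:5](-c2cccc(Cl)c2)[cH:6]1.[N:3]#[N:8]`.

Compare the two sides and you can read off the changes. C9-C6 forms and C7-C5 forms, so the hydrogen-bearing end of the triple bond goes to the carbon with the ethyl group. C9-N8 breaks and N3-C7 breaks, so N3 and N8 leave the ring as `N#N`. What stays behind is `CCc1cc(-c2cccc(Cl)c2)ccn1`, again a six-membered ring, now with one nitrogen. As drawn, from left to right, this step is a Diels-Alder reaction of a triazine or pyridazine with an alkyne in which dinitrogen leaves in the same kinetic step. From the saddle point the path followed at this level leads down to the aromatic ring and dinitrogen and passes the bicyclic adduct's geometry without stopping at a minimum.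

Some housekeeping for the walk along the path: the level is B3LYP-D3(BJ)/def2-SVP in the gas phase, the energies are given in electronic energy and a barrier is counted from the complex of the two partners, unless something else is named. Also, the bond orders are of Wiberg's kind, in the IAO basis.

Where does the transition state lie? The transition state lies at 16% of the stretch of the path in which the bonds change. Now watch C9 and C7 and the bonds they hold to N8 and N3. 16% into the stretch of the path in which the bonds change, the electronic energy at B3LYP-D3(BJ)/def2-SVP in the gas phase stands at 26.5 kcal/mol above the complex of the two partners; C9-C6 is 2.06 Å long (bond order 0.40), C7-C5 is 2.27 Å long (0.29), C9-N8 is 1.40 Å long (1.18), N3-C7 is 1.37 Å long (1.28). The climb to this saddle point comes out as a barrier of 26.5 kcal/mol in electronic energy above the complex of the two partners at B3LYP-D3(BJ)/def2-SVP in the gas phase. Beside it stands a barrier of 28.0 kcal/mol in electronic energy above the complex of the two partners at ωB97M-V/def2-TZVP//B3LYP-D3(BJ)/def2-SVP in the gas phase.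

How far have the bonds come at that saddle point? Judged by how far the bond changes have come at the transition state, 20% on average (under 40% early, over 60% late), the transition state is early; the per cent of the stretch says where it lies on the way, which is another measure. And how do C7-C5 and C9-N8 stand against each other there? At the transition state, C7-C5 and C9-N8 are about equally far along.

Do the bonds change together or one after the other? Along the path C9-C6 changes before C9-N8, and along the path C9-C6 changes before N3-C7. Likewise, along the path C7-C5 changes before C9-N8, and along the path C7-C5 changes before N3-C7. Where does each bond reach the midpoint of its change? For the two new bonds, C9-C6 reaches half of its change at 26% of the stretch of the path in which the bonds change, and C7-C5 reaches half of its change at 31% of that stretch. For the two that break, C9-N8 reaches half of its change at 66% of that stretch, and N3-C7 reaches half of its change at 67% of that stretch. The path runs in two stages through a single transition state, with no minimum between them.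

Now turn to C9-N8 and N3-C7, the two bonds that hold N3 and N8 in the ring. 98% into the stretch of the path in which the bonds change, the electronic energy at B3LYP-D3(BJ)/def2-SVP in the gas phase stands at 60.6 kcal/mol below the complex of the two partners; C9-C6 is 1.43 Å long (bond order 1.31), C7-C5 is 1.41 Å long (1.32), C9-N8 is 2.31 Å long (0.08), N3-C7 is 2.34 Å long (0.08). The point at 98% of that stretch is not the path's end: its energy stands 33.1 kcal/mol above the minimum at the product end of the path. The calculation gives a reaction energy that comes to -93.7 kcal/mol in electronic energy between the minima at the two ends of the path at B3LYP-D3(BJ)/def2-SVP in the gas phase.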